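Groups at the reacting atoms, read straight off the drawing of `CC[C@H:8](COC(C)=O)[C:2](=O)[N:6]=[N+:5]=[N-:4]>>CC[C@H:8](COC(C)=O)[N:6]=[C:2]=O.[N:5]#[N:4]`: C8 carries a hydrogen, an ethyl group and a methylene that leads through oxygen to an acetate ester, and C2 is a carbonyl carbon bonded to C8 and to the azide chain N6, N5, N4. As drawn, from left to right, this step is a Curtius rearrangement. The left side is one molecule, the acyl azide `CC[C@H:8](COC(C)=O)[C:2](=O)[N:6]=[N+:5]=[N-:4]`. Its C8 is a stereocentre, and its azide chain is drawn with a positive formal charge on N5 and a negative one on N4. The right side has two molecules. One is the isocyanate `CC[C@H:8](COC(C)=O)[N:6]=[C:2]=O`, with C8 bonded directly to N6, and C2 standing between N6 and the carbonyl oxygen with a double bond to each. The other is dinitrogen, `[N:5]#[N:4]`, made up of N5 and N4 and drawn with no formal charges. C8-N6 is the new bond: C8 passes from C2 to N6. C8-C2 breaks. N6-N5 breaks as well, and that sets N5 and N4 free as a separate molecule. C2-N6, single on the left, rises to a double bond. N5-N4, double on the left, rises to a triple bond. By reaction energy is meant the difference between the separate, relaxed molecules of the two sides; all energies are electronic energies in the gas phase; both levels are run on one set of geometries, from B3LYP-D3(BJ)/def2-SVP. This step's reaction energy is -45.4 kcal/mol at B3LYP-D3(BJ)/def2-SVP and -50.3 kcal/mol at B3LYP-D3(BJ)/def2-TZVP; that is a shift of -4.9 kcal/mol. For this class (224 counted steps), shifts run from -5.4 kcal/mol to -4.5 kcal/mol in eight cases of ten, with a median of -4.8 kcal/mol; this step, one of those counted, lies inside that span. On a further step of the class, take 4.8 kcal/mol off the value at B3LYP-D3(BJ)/def2-SVP, and the result estimates that step's reaction energy at B3LYP-D3(BJ)/def2-TZVP, allowing 0.6 kcal/mol, that span's farthest reach from its median; such a margin covers the move from one level to the other and says nothing of the error left at the second. This step by the rule: -45.4 kcal/mol less 4.8 kcal/mol comes to -50.2 kcal/mol; the calculation at B3LYP-D3(BJ)/def2-TZVP has -50.3 kcal/mol, 0.1 kcal/mol away, inside the margin.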